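`C[C:5]1(C)[S:1][CH:7]=[CH:4][CH:3]=[C:6]1c1ccccc1F>>C[C:5](C)=[C:6](c1ccccc1F)/[CH:3]=[CH:4]\[CH:7]=[S:1]`

`C[C:5]1(C)[CH:6]=[CH:3][CH:4]=[CH:7][S:1]1>>C[C:5](C)=[CH:6]/[CH:3]=[CH:4]\[CH:7]=[S:1]`

One class holds both reactions shown: taken from left to right as drawn, either one is a six-electron ring opening of a 2H-thiopyran, in which the bond from sulfur to the saturated ring carbon breaks, to an open-chain thiocarbonyl compound with a cis middle double bond.

Same in both reactions: the left-hand side is a six-membered sulfur ring with two methyl groups on its saturated carbon. Read from sulfur, the ring atoms are S1, C5, C6, C3, C4 and C7, and S1-C7 closes the circle. Double bonds on the left: C6-C3 and C4-C7. The right-hand side is an open chain with those atoms in the same sequence, with the two methyl groups still on C5 at one end and S1 as thiocarbonyl sulfur at the other.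

New on the right: double bonds at S1-C7, C5-C6 and C3-C4, each a single bond on the left. Gone on the right: the S1-C5 bond, and the double bonds at C6-C3 and C4-C7, which are single there.

The one group that changes is the one on C6. In the 2-fluorophenyl member, C6 carries a 2-fluorophenyl group, with the fluorine on the ring carbon next to the one bonded to C6. In the hydrogen member, C6 carries a hydrogen. So on both sides the group sits directly on an atom whose bonds change. On the left, C6 is the ring neighbour of C5, the carbon bonded to sulfur there. On the right, C6 is one end of the C5-C6 double bond. The fluorine stands two carbons away from C6 on both sides.

One definition serves both members: right-hand side less left-hand side, taken between the reactant and the product, each at its lowest located minimum; the reaction energies compared come from the single level B3LYP-D3(BJ)/def2-SVP, for the gas phase; two reaction energies within 1.0 kcal/mol of each other are too close to call; otherwise the more negative one is named as the lower; structures are not part of the comparison: reactants and products are those of B3LYP-D3(BJ)/def2-SVP, and so are the harmonic frequencies; each free energy is that of ideal gases at 1 atm and 298.15 K.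

The 2-fluorophenyl member has a reaction energy of 16.2 kcal/mol in electronic energy, the hydrogen member one of 10.9 kcal/mol: the hydrogen member is lower in reaction energy by 5.3 kcal/mol.

The reaction energies in free energy are 13.0 kcal/mol (the 2-fluorophenyl member) and 7.8 kcal/mol (the hydrogen member); the two differ by 5.2 kcal/mol, with the hydrogen member the lower.

On paper, the hydrogen member's reaction forwards and the 2-fluorophenyl member's backwards add up to an exchange, whose energy is the hydrogen member's reaction energy less the 2-fluorophenyl member's.

The shifts from electronic energy to free energy are -3.2 kcal/mol (the 2-fluorophenyl member) and -3.1 kcal/mol (the hydrogen member); with its sign, the difference is -5.3 kcal/mol before and -5.2 kcal/mol after the change, 0.1 kcal/mol apart.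

In this class, where 222 pairs of 205 reactions are counted, 0.3 kcal/mol is the median size of a difference's change, 2.8 kcal/mol that of a reaction energy's shift; in eight pairs out of ten the change is 0.6 kcal/mol or less; ranking is possible in electronic energy for 181 pairs: in free energy the ranking comes out the same in 171, opposite in none, too close to call in 10; this pair was itself counted.

Looking ahead to the next pair of this class, the difference in electronic energy serves as the estimate in free energy, to within 0.6 kcal/mol eight times out of ten; the ranking is kept in 171 of 181 ranked pairs; the 0.3 kcal/mol of a difference compares with 2.8 kcal/mol for a reaction energy on its own: at least double; agreement between the two settings is counted; the accuracy of the harmonic treatment is a separate matter.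

Held against that rule, this pair's difference changes by 0.1 kcal/mol, within the rule's 0.6 kcal/mol; the ranking is the same both times: the hydrogen member lies lower in electronic energy and in free energy.

How often such an estimate holds was counted on some computed cases of the class; for further cases it may hold less often.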